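Notes to self on this step, groups on the reacting atoms to start with: `CC(=O)[N-:5]/[N+:2](C)=[N:9]/C.C[C:1]#[CH:7]>>CC(=O)[N:5]1[N:2](C)[N:9](C)[CH:7]=[C:1]1C`. Three nitrogens stand in a chain, N5, N2 and N9. N5 is one end of the chain: it carries the acetyl group and the formal negative charge. N2 is the middle atom: it carries a methyl group and the formal positive charge. N9 is the other end and has a methyl group of its own. As drawn, N2 and N9 share a double bond, while N2 and N5 share a single one.

On the alkyne, the triple bond joins C7, which holds one hydrogen, to C1, which holds a methyl group. So both partners have two distinct ends: acetyl against methyl on the nitrogen chain, hydrogen against methyl on the alkyne.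

Now the product, `CC(=O)[N:5]1[C:1](C)=[CH:7][N:9](C)[N:2]1C`. It is a five-membered ring of N5, N2, N9, C7 and C1. Going around the ring, N9 is bonded to C7 and N5 is bonded to C1. So the nitrogen with the acetyl group ends up next to the carbon with the methyl group, and N9 ends up next to the carbon with the hydrogen.

Two bonds form in this step, N9-C7 and N5-C1. At the saddle point, N5, N2, N9, C7 and C1 form a ring of five atoms. In the drawn product the formal charges are gone, and each of the three nitrogens is bonded to three non-hydrogen atoms. The one carbon-carbon double bond of the ring lies between C1 and C7, and the acetyl group stays on N5 throughout.

How high is that saddle point?

No structure was relaxed in a solvent: each number there rests on single points at the gas-phase geometries and is set against the gas phase; energies are electronic, at B3LYP-D3(BJ)/def2-SVP, the barrier counted from the complex of the two partners; 0.5 kcal/mol or less counts as about the same.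

The calculation finds a barrier of 14.0 kcal/mol in the gas phase.

In acetonitrile the conductor-like model raises the barrier by 1.5 kcal/mol and SMD raises it by 1.4 kcal/mol.

In toluene the conductor-like model raises the barrier by 0.8 kcal/mol and SMD raises it by 0.3 kcal/mol: the second counts as about the same as in the gas phase.

In the conductor-like model the barrier comes out 0.7 kcal/mol higher in acetonitrile than in toluene.

By charge is meant the IAO charge.

The labelled atoms are the three chain nitrogens N5, N2 and N9 and the two alkyne carbons C1 and C7: N9-C7 and N5-C1 are new bonds, N9-N2 drops to a single bond, and C7-C1 goes from triple to double as drawn.

The labelled atoms bear 0.28 e less charge, whatever its sign, at the transition state than at the reactant end of the path.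

In every 100 steps computed alike whose labelled atoms bear over 0.10 e less charge, signs aside, at the transition state, acetonitrile in the conductor-like model lowers the barrier in 30, raises it in 35 and leaves it about the same in 35: this step belongs to the 35 with the higher barrier; in SMD acetonitrile raises this step's barrier.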